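Let us begin with what the forecaster has on the board and what it lacks. It sees the structures, the bonds that change, the level and the medium, and it sees no number of the calculation. We draw the same thing for ourselves: `O=[c:2]1[o:3][c:6](-c2ccccc2)[n:8][n:1]1-c1ccoc1>>O=[C:2]=[O:3].c1ccc([C:6]#[N+:8][N-:1]c2ccoc2)cc1`.

The step drawn here, read from left to right, is a loss of carbon dioxide from a 1,3,4-oxadiazol-2(3H)-one to a nitrile imine.

Read the left side first. The ring has five atoms: C2, O3, C6, N8 and N1. C2 bears the carbonyl oxygen, C6 bears a phenyl group, and N1 bears a furan ring. On the right stands carbon dioxide, built from C2, O3 and that carbonyl oxygen. Beside it stands an open chain of C6, N8 and N1, with the phenyl group at one end and the furan ring at the other, a formal plus on N8 and a formal minus on N1. As drawn, C6-O3 and N1-C2 break.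

Now for what the forecaster reasoned. The forecaster reasoned that carbon dioxide would be a very stable fragment to lose. It thought that the energy-rich dipole on the other side would still make the whole fragmentation endothermic. The forecaster inferred a barrier from that cost. The forecaster argued that a step of this kind should place the saddle point toward the products. It concluded that the transition state would be late.

For the two ring bonds, the forecaster looked at the groups. The forecaster reasoned that the phenyl group on C6 would stabilise positive character there as O3 departed. C6-O3 should therefore stretch the further of the two. To the forecaster, N1 stood in an amide-like arrangement, its lone pair drawn toward the carbonyl at C2. The furyl group on N1 was thought to pull electron density as well. N1-C2 should then resist stretching for longer. The forecaster guessed one length for each bond.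

Now we turn to the calculation. Unless something else is named, an energy here is an electronic energy at ωB97M-V/def2-TZVP on geometries from B3LYP-D3(BJ)/def2-SVP in the gas phase, and a barrier is counted from the reactant at its lowest located minimum. Setting the two ends of the step beside each other, we have a 51.1 kcal/mol reaction energy in electronic energy between the separate, relaxed molecules of the two sides at ωB97M-V/def2-TZVP//B3LYP-D3(BJ)/def2-SVP in the gas phase. The path has a single stage.

How high is the saddle point between those ends? On the geometries optimised at B3LYP-D3(BJ)/def2-SVP, the saddle point's and those of the minima on both sides, the barrier in electronic energy above the reactant at its lowest located minimum in the gas phase comes to 53.2 kcal/mol at B3LYP-D3(BJ)/def2-SVP, 50.6 kcal/mol at B3LYP-D3(BJ)/def2-TZVP, 59.5 kcal/mol at PBE0-D3(BJ)/def2-SVP, 59.1 kcal/mol at ωB97X-D/def2-TZVP and 60.3 kcal/mol at ωB97M-V/def2-TZVP. The blind forecast of 40.0 kcal/mol for the barrier in electronic energy above the reactant at its lowest located minimum at ωB97M-V/def2-TZVP//B3LYP-D3(BJ)/def2-SVP in the gas phase lies 20.3 kcal/mol under the calculated value.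

We take the carbon-oxygen ring bond next, then the nitrogen-carbon one. The path opens with a C6-O3 distance of 1.36 Å at the reactant end of the path and arrives at a C6-O3 distance of 2.41 Å at the transition state. The forecast of 2.05 Å for C6-O3 is 0.36 Å shorter than the calculated value. The nitrogen-carbon ring bond runs from an N1-C2 distance of 1.38 Å at the reactant end of the path to an N1-C2 distance of 1.71 Å at the transition state. The forecast of 1.85 Å for N1-C2 is 0.14 Å longer than the calculated value and counts as a hit.

Lengths give us only part of the geometry, so we bring in the electronic description. The charges are IAO charges and the bond orders are of Wiberg's kind, in the IAO basis, at B3LYP-D3(BJ)/def2-SVP. The two breaking bonds show C6-O3 with a bond order of 0.13 at the transition state and N1-C2 with a bond order of 0.57. Elsewhere in the ring we find C6-N8 with a bond order of 2.19, C2-O3 with a bond order of 1.60 and N8-N1 with a bond order of 1.25. For the ring oxygen we write down -0.30 e on O3 at the reactant end of the path and then -0.51 e on O3 at the transition state.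

How far along the path does the saddle point stand? C6-O3 stands at 88% of its change in bond order, and N1-C2 stands at 50% of its change in bond order. The two breaking bonds have made 69% of their change in bond order on average. The blind forecast that the transition state would be late holds: the transition state is late.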